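The 4-pyridyl member: `c1cc([C@@H:3]([O:7][CH:5]=[CH2:8])[CH:9]=[CH2:4])ccn1>>c1cc(/[CH:3]=[CH:9]/[CH2:4][CH2:8][CH:5]=[O:7])ccn1`

The isopropoxy member: `CC(C)O[C@H:3]([O:7][CH:5]=[CH2:8])[CH:9]=[CH2:4]>>CC(C)O/[CH:3]=[CH:9]/[CH2:4][CH2:8][CH:5]=[O:7]`

The two reactions shown share their class: either one, taken from left to right as drawn, is a Claisen-type [3,3]-sigmatropic rearrangement of an allyl vinyl or allyl aryl ether, sulfide or amine.

One group is changed between the two structures: the 4-pyridyl member has a 4-pyridyl ring on C3, and the isopropoxy member has an isopropoxy group there, joined to C3 through its own oxygen. On the left-hand side of each reaction stands an open-chain ether. O7 links C3 to C5, C5 is doubly bonded to the terminal carbon C8, and C3 also bears a vinyl unit, with C9 doubly bonded to the terminal carbon C4. On the right-hand side of each reaction stands an open-chain aldehyde, with C5 as its carbonyl carbon and O7 as its carbonyl oxygen. In both members the right-hand side has a new bond, C8-C4, and O7-C3 is lost. C5-O7 rises to a double bond and C3-C9 rises to a double bond, while C8-C5 drops to a single bond and C9-C4 drops to a single bond. The changed group sits directly on C3, an atom whose bonds change. On the left-hand side C3 carries it beside O7 and C9. On the right-hand side C3 carries it at one end of the C3-C9 double bond.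

One definition serves both members: right-hand side less left-hand side, taken between the reactant and the product, each at its lowest located minimum; two reaction energies within 1.0 kcal/mol of each other are too close to call; otherwise the more negative one is named as the lower; what is compared throughout is the electronic reaction energy at B3LYP-D3(BJ)/def2-SVP; the four numbers rest on the structures optimised in the gas phase. In the gas phase the reaction energy of the 4-pyridyl member is -21.1 kcal/mol and that of the isopropoxy member -17.2 kcal/mol; the difference comes to 3.9 kcal/mol, and the lower value belongs to the 4-pyridyl member. The reaction energies in a conductor-like polarizable continuum model of acetonitrile are -23.6 kcal/mol (the 4-pyridyl member) and -18.5 kcal/mol (the isopropoxy member); the 4-pyridyl member's reaction energy is the lower of the two, by 5.1 kcal/mol. The isopropoxy member's reaction energy less the 4-pyridyl member's equals the energy of an exchange on paper, in which the isopropoxy member's reaction runs forwards and the 4-pyridyl member's backwards. Between the gas phase and the conductor-like model of acetonitrile the shifts in reaction energy are -2.5 kcal/mol for the 4-pyridyl member, -1.3 kcal/mol for the isopropoxy member; with its sign, the difference is +3.9 kcal/mol before and +5.1 kcal/mol after the change, 1.2 kcal/mol apart. For this class the count runs over 1,477 pairs, which draw on 1,515 reactions: the median sizes are 1.1 kcal/mol for the shift of a reaction energy and 0.5 kcal/mol for the change of a difference; in eight pairs out of ten the change stays at 1.1 kcal/mol or less; for the 1,083 pairs that can be ranked in the gas phase, the ranking in the conductor-like model of acetonitrile is the same in 952, reversed in none and too close to call in 131; this pair is part of that count. For one more pair from the class, estimate the difference in the conductor-like model of acetonitrile by the one in the gas phase; eight times out of ten the two lie within 1.1 kcal/mol; of the 1,083 ranked pairs the ranking survives in 952; one reaction energy alone shifts by 1.1 kcal/mol in the median, at least double the 0.5 kcal/mol of a difference; whether the continuum model is right in itself, these counts do not say. Carried over unchanged, this pair's difference would be off by 1.2 kcal/mol, outside the 1.1 kcal/mol allowed; in the gas phase as in the conductor-like model of acetonitrile, the lower reaction energy belongs to the 4-pyridyl member.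

How often such an estimate holds was counted on some computed cases of the class; for further cases it may hold less often.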